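What barrier does this step have, and how far does that number differ from one level of theory to the next?

In `C[C@H]1[C@@H](C=O)[C@@H:2]2[N:5]=[N:9][C@@:6]1(C)[N:1]=[N:4]2>>C[C@H]1[C@@H](C=O)[CH:2]=[N:5][N:9]=[C:6]1C.[N:4]#[N:1]`, the bonds C6-N1 and N4-C2 break, N1-N4 rises to a triple bond, C6-N9 rises to a double bond, C2-N5 rises to a double bond and N5-N9 drops to a single bond. As drawn, from left to right, this step is a retro-Diels-Alder loss of dinitrogen from the bicyclic adduct of an azine and an alkene. C2 and C6 are the bridgeheads of the bicycle. Three bridges join them: N5 and N9, N4 and N1, and the two carbons that carry the formyl group and a methyl group. The bridge of N1 and N4 leaves as dinitrogen, and the other two bridges remain as a six-membered ring.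

The saddle point and the minima on both sides were optimised at B3LYP-D3(BJ)/def2-SVP in the gas phase; every other level here is a single point on those geometries. How high does the saddle point lie above the reactant? What does each of the other levels give for this same saddle point? What do the reaction energies come to? And how far does each barrier stand from the one at the geometry's own level?

As a convention, barriers are counted from the reactant at its lowest located minimum; unless something else is named they are given in electronic energy, in the gas phase, at B3LYP-D3(BJ)/def2-SVP. The calculation gives a barrier of 10.8 kcal/mol in electronic energy above the reactant at its lowest located minimum at B3LYP-D3(BJ)/def2-SVP in the gas phase. Leaving out the dispersion term yields a barrier of 10.6 kcal/mol in electronic energy above the reactant at its lowest located minimum at B3LYP/def2-SVP//B3LYP-D3(BJ)/def2-SVP in the gas phase. Another functional with another basis set yields a barrier of 13.7 kcal/mol in electronic energy above the reactant at its lowest located minimum at PBE0-D3(BJ)/def2-TZVP//B3LYP-D3(BJ)/def2-SVP in the gas phase. With that basis set retained, a third functional arrives at a barrier of 14.0 kcal/mol in electronic energy above the reactant at its lowest located minimum at ωB97M-V/def2-TZVP//B3LYP-D3(BJ)/def2-SVP in the gas phase. A fourth functional in this basis set comes to a barrier of 14.2 kcal/mol in electronic energy above the reactant at its lowest located minimum at ωB97X-D/def2-TZVP//B3LYP-D3(BJ)/def2-SVP in the gas phase. Exchanging the basis set of this fourth functional brings a barrier of 14.3 kcal/mol in electronic energy above the reactant at its lowest located minimum at ωB97X-D/6-311+G(d,p)//B3LYP-D3(BJ)/def2-SVP in the gas phase.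

Now the reaction energies, taken in the same order of levels. The geometry's own level comes out with a reaction energy of -34.9 kcal/mol in electronic energy between the separate, relaxed molecules of the two sides at B3LYP-D3(BJ)/def2-SVP in the gas phase. Leaving out the dispersion term yields a reaction energy of -40.6 kcal/mol in electronic energy between the separate, relaxed molecules of the two sides at B3LYP/def2-SVP//B3LYP-D3(BJ)/def2-SVP in the gas phase. The second functional has a reaction energy of -29.8 kcal/mol in electronic energy between the separate, relaxed molecules of the two sides at PBE0-D3(BJ)/def2-TZVP//B3LYP-D3(BJ)/def2-SVP in the gas phase. The third functional has a reaction energy of -37.7 kcal/mol in electronic energy between the separate, relaxed molecules of the two sides at ωB97M-V/def2-TZVP//B3LYP-D3(BJ)/def2-SVP in the gas phase. The fourth functional has a reaction energy of -38.0 kcal/mol in electronic energy between the separate, relaxed molecules of the two sides at ωB97X-D/def2-TZVP//B3LYP-D3(BJ)/def2-SVP in the gas phase. In its other basis set, the calculation arrives at a reaction energy of -36.4 kcal/mol in electronic energy between the separate, relaxed molecules of the two sides at ωB97X-D/6-311+G(d,p)//B3LYP-D3(BJ)/def2-SVP in the gas phase.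

What, then, separates each barrier from the one at the geometry's own level? For the dispersion term, at B3LYP-D3(BJ)/def2-SVP, in electronic energy, the D3(BJ) dispersion term moves the barrier, counted from the reactant at its lowest located minimum, by 0.3 kcal/mol, which counts as about the same. Turning to the second functional, set against B3LYP-D3(BJ)/def2-SVP, PBE0-D3(BJ)/def2-TZVP//B3LYP-D3(BJ)/def2-SVP raises the barrier, counted from the reactant at its lowest located minimum, by 2.9 kcal/mol, both in electronic energy in the gas phase. For the third functional, set against B3LYP-D3(BJ)/def2-SVP, ωB97M-V/def2-TZVP//B3LYP-D3(BJ)/def2-SVP raises the barrier, counted from the reactant at its lowest located minimum, by 3.2 kcal/mol, both in electronic energy in the gas phase. The fourth functional comes in two basis sets, and in the order already taken, set against B3LYP-D3(BJ)/def2-SVP, ωB97X-D/def2-TZVP//B3LYP-D3(BJ)/def2-SVP raises the barrier, counted from the reactant at its lowest located minimum, by 3.4 kcal/mol, both in electronic energy in the gas phase. With its other basis set, set against B3LYP-D3(BJ)/def2-SVP, ωB97X-D/6-311+G(d,p)//B3LYP-D3(BJ)/def2-SVP raises the barrier, counted from the reactant at its lowest located minimum, by 3.5 kcal/mol, both in electronic energy in the gas phase.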